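Let us put the two partners on the board: `[Cl:7][C:9][Cl:3]` and `[CH:4]#[C:1]COC(F)(F)F`. C9 carries the two chlorines, Cl3 and Cl7, and as drawn it has no other substituent. In the second partner, C1 and C4 are the two carbons of the triple bond. C4 is the terminal carbon and carries one hydrogen. C1 carries a methylene group, the methylene group is joined to an oxygen, and that oxygen bears the trifluoromethyl group. So the substituent reaches C1 through two links, and C4 has only its hydrogen.

As drawn, from left to right, this step is an addition of a singlet carbene to an alkyne (a cyclopropene forms).

In the drawn product, C9 is bonded to C1 and to C4 and still holds both chlorines. C9-C4 and C9-C1 are the two new bonds. C4-C1 is drawn triple on the left of the arrow and double on the right. The drawn product holds a three-membered ring.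

What should happen as these atoms meet? The forecaster pictured C9 with a filled lone pair and an empty p orbital. It reasoned that the empty orbital would accept density from the alkyne pi bond, while the lone pair would give density back. The forecaster concluded that both new bonds would develop in the same elementary step, with no intermediate in between. The forecaster argued that the two alkyne carbons would behave differently. It reasoned that the oxygen of the substituent would pull density away from C1, and that the terminal C4 would be the more open site. The carbene should therefore lean toward C4, and C9-C4 should shorten ahead of C9-C1 within that single stage. The forecaster expected a strongly exothermic step, and it judged that the transition state should therefore come early, with long forming bonds. It thought that the ether group would make the pi system a poorer donor toward the empty orbital and would raise the barrier somewhat. It guessed a figure for that barrier, counted upward from a weakly bound complex.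

Now we turn to the calculation, and our ground rules come here: the level is B3LYP-D3(BJ)/def2-SVP in the gas phase and the energies are given in electronic energy, unless something else is named; a barrier is counted from the complex of the two partners. Bond orders are Wiberg bond orders in the IAO basis.

We walk the path from the reactant end. We put a finger on C9 and look at its distance to each alkyne carbon, with the bond order beside each. 1% into the stretch of the path in which the bonds change, the electronic energy at B3LYP-D3(BJ)/def2-SVP in the gas phase stands at 2.0 kcal/mol above the complex of the two partners; C9-C4 is 2.88 Å long (bond order 0.07), C9-C1 is 2.62 Å long (0.06).

Next we move to the top of the climb. Where does it lie? The transition state comes at 29% of the stretch of the path in which the bonds change. The blind forecast that the transition state would be early holds: judged by how far the bond changes have come, the transition state is early.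

How high is that top? The calculated saddle point carries a barrier of 5.2 kcal/mol in electronic energy above the complex of the two partners at B3LYP-D3(BJ)/def2-SVP in the gas phase. Right beside it we set a barrier of 9.2 kcal/mol in electronic energy above the complex of the two partners at ωB97M-V/def2-TZVP//B3LYP-D3(BJ)/def2-SVP in the gas phase. For the height of that top, the blind forecast of 10.0 kcal/mol for the barrier in electronic energy above the complex of the two partners at B3LYP-D3(BJ)/def2-SVP in the gas phase lies 4.8 kcal/mol over the calculated value.

Now we look at the two new bonds at that same point. C9-C1 and C9-C4 are about equally far along at the transition state. Where does each of them pass the middle of its change? C9-C4 reaches half of its change at 46% of the stretch of the path in which the bonds change, and C9-C1 reaches half of its change at 39% of that stretch. As for their sequence, the blind forecast that C9-C4 would change before C9-C1 along the path is one that the numbers lean against: they put C9-C1 ahead, though not by enough on every measure for a firm call. The forecast that the path would run in one stage holds: the path runs in one stage.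

Past the top, we look once more at C9 and the two alkyne carbons, with the same two distances and the same two bond orders in view. 75% into the stretch of the path in which the bonds change, the electronic energy at B3LYP-D3(BJ)/def2-SVP in the gas phase stands at 21.6 kcal/mol below the complex of the two partners; C9-C4 is 2.08 Å long (bond order 0.73), C9-C1 is 1.46 Å long (1.03).

At 75% of that stretch the path is not yet at its end: the energy there lies 45.1 kcal/mol above the minimum at the product end of the path. The calculation gives a reaction energy of -66.7 kcal/mol in electronic energy between the minima at the two ends of the path at B3LYP-D3(BJ)/def2-SVP in the gas phase.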